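The bonds to be made and broken can be read off the labelled atoms of `CS(=O)(=O)[C-:4]([N+:8](C)=[CH2:3])[C:9](CC#N)=[O:2]>>CS(=O)(=O)[C:4]1=[C:9](CC#N)[O:2][CH2:3][N:8]1C`. As drawn, from left to right, this step is a ring closure of an acyl azomethine ylide to a 4-oxazoline. C3-O2 is the one new bond, and it closes the ring. No atom parts from a neighbour anywhere in the drawing: what gives way is one bond of each of two double bonds. N8-C3 drops to a single bond, and C9-O2 drops to a single bond. C4-C9 rises to a double bond. The reactant is an open chain carrying two formal charges. The minus charge stands on C4 and the plus charge on N8, and these two atoms are bonded to each other. C3 is the methylene end of the carbon-nitrogen double bond, and O2 is the oxygen of the carbonyl group at C9. Counted along the chain, C3 and O2 lie four bonds apart. The product is a neutral molecule with a five-membered ring that holds one oxygen and one nitrogen. In that ring C3 stands between N8 and O2, and C4 and C9 take the remaining two positions. A methylsulfonyl group stands on C4, a cyanomethyl group on C9 and a methyl group on N8. C3 bears two hydrogens. In this class one molecule becomes another; both reaction energies are taken between the reactant and the product, each at its lowest located minimum, the reactant side's energy being taken off the product side's; the level is B3LYP-D3(BJ)/def2-SVP in the gas phase, for geometries and harmonic frequencies too; each species counts as an ideal gas at 1 atm, 298.15 K; what is called the entropy term is minus the temperature times the change of entropy: plus where entropy is lost, minus where it is gained. The correction of this step is +1.0 kcal/mol: its reaction energy is -7.3 kcal/mol in electronic energy and -6.3 kcal/mol in free energy. The entropy term alone comes to +0.1 kcal/mol: as many molecules leave as entered, and what changes is mostly vibration; the remaining +0.9 kcal/mol of the correction comes from zero-point energy and thermal enthalpy. Leaving the class aside and counting all 17,607 computed steps in which one molecule becomes another, none larger than 26 non-hydrogen atoms, the median of the corrections is +0.1 kcal/mol and four in five fall between -1.6 kcal/mol and +3.1 kcal/mol; where no class is known, the rule by the count of molecules adds nothing to the electronic reaction energy; keep a margin of 3.0 kcal/mol. For the 55 steps counted in this class alone the correction has a median of +1.3 kcal/mol and spans +0.8 kcal/mol to +1.8 kcal/mol in four cases of five; this step lies inside that range. The class's own rule puts the reaction energy in free energy of a further step of the class at its electronic reaction energy plus 1.3 kcal/mol, margin 0.5 kcal/mol (how far that range reaches from its median: at least four in five of the counted steps stay within that margin); both margins are on the correction between the two kinds of energy, neither on the level's own error. Here the rule by the count of molecules leaves -7.3 kcal/mol as it stands, and the calculation gives -6.3 kcal/mol: a gap of 1.0 kcal/mol, inside that rule's margin of 3.0 kcal/mol. With the class known, -7.3 kcal/mol plus 1.3 kcal/mol comes to -6.0 kcal/mol, which leaves 0.3 kcal/mol to the computed -6.3 kcal/mol, inside the class's margin of 0.5 kcal/mol; on this step the class's rule is the closer of the two.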